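Here is a small ring with two ways out. The starting material for both paths is `C[C@@H]1O[C@@H]1C`, a three-membered ring of one oxygen and two carbons, with a methyl group on each ring carbon. Both paths open that ring at its carbon-carbon bond, and the oxygen stays on both carbons. What differs is where the hydrogens go.

Path 1 is drawn as `C[C@@H:5]1[O:1][C@@H:11]1C>>C[C-:5]=[O+:1][CH2:11]C`. C5-C11 breaks, C5-H5 breaks, and H5 ends up on the other ring carbon as the new bond C11-H5. C5-O1 gains double-bond character. The product as drawn, `C[C-:5]=[O+:1][CH2:11]C`, carries a formal minus charge on C5 and a formal plus charge on O1, and C11 now belongs to an ethyl group.

Path 2 is drawn as `O1[C@@H:5]([CH3:6])[C@H:11]1[CH3:7]>>O([CH:5]=[CH2:6])[CH:11]=[CH2:7].[H][H]`. Here C5 and C11 are again the ring carbons, and C6 and C7 are the methyl carbons. C5-C11 breaks, C6-H6 and C7-H7 break, and H6 and H7 leave as the new bond H6-H7. C6-C5 and C11-C7 rise to double bonds. What remains is `C=COC=C`, with `[H][H]` beside it.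

That leaves three open questions. How far have the changing bonds come at each transition state? How high is each barrier from the shared starting material? And where do the two transition states part ways?

By bond order is meant the Wiberg bond order in the IAO basis, by charge the IAO charge, at B3LYP-D3(BJ)/def2-SVP. On path 1, three of the four named atoms form a ring at the transition state, and a bond that changes lies outside it. In this structure, the three forming and breaking bonds have made 59% of their change in bond order on average at the transition state of path 1. On path 2, the reacting atoms form a ring of six atoms at the transition state. For this ring, the four forming and breaking bonds have made 63% of their change in bond order on average at the transition state of path 2.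

Now the energy. What follows is electronic energy at ωB97M-V/def2-TZVP on geometries from B3LYP-D3(BJ)/def2-SVP in the gas phase wherever nothing else is named, with each barrier counted from the minimum at the reactant end of the path. The two ends of each path come first: the reaction energy in electronic energy between the minima at the two ends of the path at ωB97M-V/def2-TZVP//B3LYP-D3(BJ)/def2-SVP in the gas phase on path 1, 36.4 kcal/mol, and that on path 2, 36.3 kcal/mol, are about the same.

And the barriers from the shared starting material? Going from path 1 to path 2 raises the barrier in electronic energy above the minimum at the reactant end of the path at ωB97M-V/def2-TZVP//B3LYP-D3(BJ)/def2-SVP in the gas phase by 4.6 kcal/mol, from 78.0 kcal/mol to 82.6 kcal/mol. Set side by side at ωB97M-V/def2-TZVP, path 1 is favoured over path 2, of the paths computed. The levels tried are split on this point, and the second level comes up below.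

What sets the two transition states apart? The two paths are about the same in the charge on C11 and the synchronicity, all at the transition state. On position along the path, the transition state of path 1 is central, while the transition state of path 2 is late.

How do the paired bonds stand against each other inside each structure? On path 1, C5-H5 and C11-H5 are about equally far along at the transition state of path 1. On path 2, C6-H6 and C7-H7 are about equally far along at the transition state of path 2, and C5-C11 and H6-H7 are about equally far along at the transition state of path 2.

Where does the charge sit on the atoms that are in play? Path 1 has 0.18 e on H5 at the transition state of path 1 and -0.03 e on C5. Path 2 has 0.02 e on H6 at the transition state of path 2 and 0.02 e on H7. The two carbons giving up those hydrogens show -0.34 e on C6 and -0.34 e on C7, and the ring carbon C5 shows 0.06 e on C5.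

The other level tried is the one that supplied the geometries. Path 1 has a 79.4 kcal/mol barrier in electronic energy above the minimum at the reactant end of the path at B3LYP-D3(BJ)/def2-SVP in the gas phase on path 1. Path 2 has a 75.8 kcal/mol barrier in electronic energy above the minimum at the reactant end of the path at B3LYP-D3(BJ)/def2-SVP in the gas phase on path 2.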